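Which bonds change in this step, and how high is its barrier?

Begin with the groups at the reacting atoms, as the drawing gives them: `O=[C:8]1[C@H:1]2[CH:6]=[CH:5][C@@:7](c3ccccc3)([O:4]1)[C:2](Cl)=[CH:11]2>>O=[C:8]=[O:4].Cl[c:2]1[c:7](-c2ccccc2)[cH:5][cH:6][cH:1][cH:11]1`. As drawn, from left to right, this step is a retro-Diels-Alder loss of carbon dioxide from the bicyclic adduct of a 2-pyrone and an alkyne.

The reactant has two bridgehead carbons, C1 and C7. C7 carries a phenyl group and the ring oxygen O4, and its neighbour C2 carries a chlorine atom. C1 carries a hydrogen atom and the carbonyl carbon C8. Three bridges of two atoms each join C1 and C7: the lactone bridge of C8 and O4, the pair C6 and C5 with a double bond between them, and the pair C11 and C2 with a double bond between them. The last two bridges and the bridgeheads make up a six-membered carbon ring, and the lactone spans that ring from C1 to C7.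

Two bonds break: C1-C8 and C7-O4. Each of them ties the lactone bridge to a bridgehead. The bridge departs as carbon dioxide, and in that molecule O4-C8 rises to a double bond. What is new in the other product is a benzene ring built from the six carbons of the old ring. C7 now bears the phenyl group as its one substituent, next to the chlorine atom on C2, and C1 now bears a hydrogen atom as its one substituent.

On geometries from B3LYP-D3(BJ)/def2-SVP throughout: electronic energies in the gas phase, with barriers from the reactant at its lowest located minimum. Between B3LYP/def2-SVP and B3LYP-D3(BJ)/def2-SVP this step's barrier moves by -0.2 kcal/mol: from 12.7 kcal/mol to 12.5 kcal/mol. Over 357 steps of the class, computed alike, that change has a median of -0.4 kcal/mol; its middle eight tenths run from -0.7 kcal/mol to -0.1 kcal/mol: this step lies inside that span. For a next step of this class computed alike, add the class's median to its barrier at B3LYP/def2-SVP and allow 0.3 kcal/mol either way for the barrier at B3LYP-D3(BJ)/def2-SVP: the sum lay that near in eight of ten or more of the steps counted. With nothing added this step's barriers at B3LYP/def2-SVP and at B3LYP-D3(BJ)/def2-SVP lie 0.2 kcal/mol apart; once the median is added the distance is 0.2 kcal/mol (the sum: 12.3 kcal/mol): within the allowance. This step belongs to the 357 steps counted.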